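Which bonds have to be made and which broken in `C=CC[N+:5](=[CH2:7])[O-:9].CS[C:3]#[CH:6]>>C=CC[N:5]1[CH2:7][C:3](SC)=[CH:6][O:9]1`? Two bonds form, C7-C3 and O9-C6. None of the drawn bonds breaks. C7-N5 drops to a single bond, and C3-C6 drops to a double bond.

What does each reactant bring to these changes? One reactant, `C=CC[N+:5](=[CH2:7])[O-:9]`, is a nitrone. Its nitrogen N5 bears a formal positive charge and is double-bonded to the methylene carbon C7. It is also single-bonded to O9, which bears a formal negative charge, and to an allyl group. The carbon-carbon double bond of that allyl group stands outside the list of changing bonds and is carried along as drawn. The other reactant, `[CH:6]#[C:3]SC`, is a terminal alkyne. Its carbon C3 bears the methylthio group, and its carbon C6 bears the hydrogen.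

Which end meets which? The carbon end of the nitrone, C7, joins C3, the alkyne carbon that bears sulfur. The oxygen end, O9, joins C6, the alkyne carbon that bears hydrogen. So the methylthio group ends up on the ring carbon next to the methylene group, and the hydrogen stays on the ring carbon next to oxygen.

What structure results? The product `C=CC[N:5]1[CH2:7][C:3](SC)=[CH:6][O:9]1` has a ring of five members, running N5, C7, C3, C6, O9 and back to N5. Its nitrogen now carries three single bonds, to O9, to C7 and to the allyl group, and neither N5 nor O9 bears a formal charge. The one double bond of the ring lies between C3 and C6.

What stands between the two ends of the step? At the saddle point the reacting atoms C7, N5, O9, C6 and C3 form a ring of five atoms. How high is that pass?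

No structure was relaxed in a solvent: each number there rests on single points at the gas-phase geometries and is set against the gas phase; energies are electronic, at B3LYP-D3(BJ)/def2-SVP, the barrier counted from the complex of the two partners; 0.5 kcal/mol or less counts as about the same.

The calculation assigns this step a barrier of 12.0 kcal/mol in the gas phase.

The conductor-like model raises the barrier by 1.6 kcal/mol in acetonitrile and raises it by 0.8 kcal/mol in toluene.

SMD raises the barrier by 0.9 kcal/mol in acetonitrile and raises it by 0.3 kcal/mol in toluene: the second counts as about the same as in the gas phase.

For acetonitrile SMD leaves the barrier 0.7 kcal/mol below the conductor-like model's, the larger of the two gaps between the models.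

Charges are IAO charges.

The labelled atoms are N5, O9 and C7 of the nitrone and C3 and C6 of the alkyne; at them C7-C3 and O9-C6 form, C7-N5 drops to a single bond and C3-C6 drops to a double bond.

The labelled atoms bear 0.23 e less charge, whatever its sign, at the transition state than at the reactant end of the path.

Take 100 steps computed alike whose labelled atoms bear over 0.10 e less charge, signs aside, at the transition state: acetonitrile in the conductor-like model lowers the barrier in 31 of them, leaves it about the same in 37 and raises it in 32; this step is among the 32 with the higher barrier; in SMD acetonitrile raises this step's barrier.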